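A: Start from the drawing: `FC(F)/[CH:11]=[CH:5]/[CH:6]=[CH:8]\[CH:9]=[CH:2]/[CH:3]=[CH2:10]>>FC(F)[C@@H:11]1[CH2:10]\[CH:3]=[CH:2]/[CH:9]=[CH:8]\[CH:6]=[CH:5]/1`. A difluoromethyl group sits on C11, at one end of the conjugated chain. C10, at the other end, is a methylene carbon carrying no substituent.

B: And what must change to join those two ends?

A: C10-C11 forms. The product as drawn holds a ring of eight carbons, with the difluoromethyl group on a ring carbon. Along the chain, C10-C3, C2-C9, C8-C6 and C5-C11 drop to single bonds, while C3-C2, C9-C8 and C6-C5 rise to double bonds.

B: Several questions are open, then. How far apart are C10 and C11 at the saddle point? How far has the new bond come? Do the chain bonds next to it move with it? Does charge shift at either end?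

A: For the bonds and charges, the bond orders are of Wiberg's kind, in the IAO basis and the charges are IAO charges, at B3LYP-D3(BJ)/def2-SVP. Between the chain ends the calculation finds C10-C11 measuring 2.35 Å at the transition state, against C10-C11 measuring 1.54 Å at the product end of the path.

B: And its bond order?

A: The computed saddle point has a C10-C11 bond order of 0.28 at the transition state, and C10-C11 has covered 24% of the way to its product bond order.

B: Now the neighbours. What do the bonds drawn double at the two ends of the chain show?

A: That pair comes out with a C10-C3 bond order of 1.56 and a C5-C11 bond order of 1.52. The bonds drawn single beside them carry a C3-C2 bond order of 1.33 and a C6-C5 bond order of 1.34.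

B: What about charge on the two terminal carbons?

A: The methylene end has a charge of -0.25 e on C10 at the reactant end of the path, then a charge of -0.24 e on C10 at the transition state. The substituted end has a charge of -0.15 e on C11 at the reactant end of the path, then a charge of -0.15 e on C11 at the transition state.

B: Where on the path does that place the saddle point?

A: This is an early transition state.

B: What name does the step carry, and from which structure is its height counted?

A: The step drawn here, read from left to right, is an 8 pi electrocyclic ring closure of an octatetraene. The barrier is counted from the lowest conformer of the tetraene; the reactant end of the computed path is a coiled form of the chain that lies above that conformer, so a height counted from that end is smaller and is not the barrier of the reaction.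

B: How high is it, then?

A: For the energies, the level is ωB97M-V/def2-TZVP//B3LYP-D3(BJ)/def2-SVP in the gas phase, the energies are given in electronic energy and a barrier is counted from the reactant at its lowest located minimum, unless something else is named. The tetraene faces a 16.0 kcal/mol barrier at ωB97M-V/def2-TZVP//B3LYP-D3(BJ)/def2-SVP in the gas phase, in electronic energy, above the reactant at its lowest located minimum.

B: And where does the step end?

A: The closed ring comes with a reaction energy of -15.3 kcal/mol at ωB97M-V/def2-TZVP//B3LYP-D3(BJ)/def2-SVP in the gas phase, in electronic energy, between the reactant and the product, each at its lowest located minimum.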